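The forecaster thought of a ring that throws out a small carbonyl fragment and closes down to a smaller ring. The starting material is `C[C@H:8]1C[O:4][CH2:2][O:1]1`, a five-membered ring with two oxygens, O1 and O4, both tied to the methylene carbon C2. C8 carries the methyl group and is bonded to O1. The products are `C[C@H:8]1C[O:4]1` and `[O:1]=[CH2:2]`. Reading the drawings, C8-O1 breaks, O4-C2 breaks, and C8-O4 forms as the new bond of the three-membered ring, while C2-O1 rises to a double bond in the departing fragment.

The forecaster reasoned that the gas phase would offer no ionic help for such a reshuffling of bonds. It reasoned that the methyl group on C8 should give some support to positive character at that carbon as its bond to O1 lets go, and that the lone pairs on O4 should push toward C8 as the ring contracts. The forecaster argued that the fragmentation would still have to pay for two carbon-oxygen single bonds of the ring and for the cost of building the small ring, and it expected a barrier typical of fragmentations of this kind. The forecaster judged that the products should lie above the reactant, and it concluded that the saddle point would look like the products. For the geometry, the forecaster expected the breaking bonds to be stretched. It thought that C8-O1 should be the longer of the two since C8 bears the substituent, and that O4-C2 should be somewhat shorter since the growing carbonyl at C2 was thought to assist its cleavage.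

Now to the optimised structures, beginning with the bond from the methyl-bearing carbon. The ring starts with a C8-O1 distance of 1.42 Å at the reactant end of the path, and the saddle point has a C8-O1 distance of 2.58 Å at the transition state. On that stretch, the forecast of 2.15 Å for C8-O1 was 0.43 Å too short. The other bond to be cut is the one between O4 and the methylene carbon. Here the calculation finds an O4-C2 distance of 1.41 Å at the reactant end of the path and then an O4-C2 distance of 1.64 Å at the transition state. The forecast of 1.95 Å for O4-C2 was 0.31 Å too long. The new bond of the small ring shows a C8-O4 distance of 2.03 Å, against a C8-O4 distance of 1.43 Å at the product end of the path. The reacting atoms C8, O1, C2 and O4 form a ring of four atoms at the saddle point.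

Lengths alone do not say how much bonding is left, and for that a convention is needed: the charges are IAO charges and the bond orders are of Wiberg's kind, in the IAO basis, at B3LYP-D3(BJ)/def2-SVP. In these terms, the bond order of C8-O1 at the transition state, 0.19, is smaller than that of O4-C2, 0.60. The new bond has a bond order of 0.43 for C8-O4 at the transition state, and the carbonyl in the making has a bond order of 1.43 for C2-O1. The departing oxygen carries -0.40 e on O1 at the reactant end of the path and -0.59 e on O1 at the transition state. As for the sequence of events, along the path C8-O1 changes before C8-O4, and along the path O4-C2 lags behind C8-O1. As for the course as a whole, the path runs in one stage.

What does this cost? For the energies, the level is ωB97M-V/def2-TZVP//B3LYP-D3(BJ)/def2-SVP in the gas phase and the energies are given in electronic energy, unless something else is named; a barrier is counted from the minimum at the reactant end of the path. The two products come out with a reaction energy of 32.2 kcal/mol in electronic energy between the minima at the two ends of the path at ωB97M-V/def2-TZVP//B3LYP-D3(BJ)/def2-SVP in the gas phase. The climb to the saddle point is an 84.9 kcal/mol barrier in electronic energy above the minimum at the reactant end of the path at ωB97M-V/def2-TZVP//B3LYP-D3(BJ)/def2-SVP in the gas phase. Set against that number, the blind forecast of 65.0 kcal/mol for the barrier in electronic energy above the minimum at the reactant end of the path at ωB97M-V/def2-TZVP//B3LYP-D3(BJ)/def2-SVP in the gas phase was 19.9 kcal/mol too low.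

There remains the place of the saddle point along the way from ring to fragments. Bond by bond, C8-O1 stands at 80% of its change in bond order at the transition state, while C8-O4 stands at 45% of its change in bond order and O4-C2 stands at 39% of its change in bond order. Over the set, the three forming and breaking bonds have made 55% of their change in bond order on average. Regarding the look of the saddle point, the blind forecast that the transition state would be late does not hold: the saddle point is central.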